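`CO[C:3]1=[C:5](OC)[C@H:2](C)[C:8]1=O`

C8-C2 has to break, and no bond forms between atoms that were apart in the reactant. The whole change is `CO[C:3]1=[C:5](OC)[C@H:2](C)[C:8]1=O>>CO[C:3](/[C:5](OC)=[CH:2]/C)=[C:8]=O`. The other three bonds in play already exist and change their order: C8-C3 rises to a double bond, C5-C2 rises to a double bond, and C3-C5 drops to a single bond.

Now the molecules, for later reference. The reactant, `CO[C:3]1=[C:5](OC)[C@H:2](C)[C:8]1=O`, is a four-membered carbon ring with a ketone in the ring and one ring double bond. Going round the ring by label: C3, C5, C2, C8, and back to C3. C8 is the ketone carbon, joined to C3 and to C2. C3 and C5 are the two alkene carbons, and each carries a methoxy group. C2 is the one saturated ring carbon. It holds a hydrogen and a methyl group, and it is the one stereocentre of the molecule.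

The product, `CO[C:3](/[C:5](OC)=[CH:2]/C)=[C:8]=O`, has no ring. It is an isomer of the reactant: no atom enters or leaves. The four former ring carbons now make an open chain in the order C8, C3, C5, C2. C8 is the middle carbon of a ketene unit, with its oxygen at one end and C3 at the other. C3 keeps its methoxy group, which therefore sits directly on the ketene unit. C5 keeps its methoxy group too, and it is the inner carbon of the new alkene. C2 keeps its hydrogen and its methyl group and ends the chain of former ring carbons. It is no longer a stereocentre; the product is drawn instead with a defined geometry at the new alkene.

35 reactions that we have computed ourselves make up a card of this reaction's class: each, as drawn, an electrocyclic ring opening of a cyclobutenone to a vinylketene, each with a path that joins its two ends; all of them are computed here along the path that forms the new stereogenic double bond in the (Z) form, start from a cyclobutenone with a group at position 4, and have an alkyl group as their varied group. Energies are electronic energies at ωB97M-V/def2-TZVP//B3LYP-D3(BJ)/def2-SVP in the gas phase; a barrier counts from the minimum at the reactant end of the path. Eight of ten barriers of the card lie between 25.5 kcal/mol and 37.3 kcal/mol; the median is 31.8 kcal/mol. The card's test on itself: each member is left out in turn and given the median of the others; the mean absolute error is 3.9 kcal/mol, and 34% of the estimates lie within two kcal/mol. For this reaction the estimate, the median of the other members, is 32.0 kcal/mol. Calculated, the barrier is 30.7 kcal/mol. That lies inside the span of the card's middle eight tenths. The estimate is 1.3 kcal/mol too high; this miss is smaller than the card's mean error, 3.9 kcal/mol. At the saddle point, for C8-C2 the card's middle eight tenths run from 2.10 Å to 2.17 Å, the card's estimate is 2.12 Å, the calculated length 2.23 Å. By how far its bonds have changed, this is a late transition state.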